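`F/[CH:2]=[CH:4]/[CH:7]=[CH2:6].COC(=O)[C:1](CO)=[CH2:3]`

Student: How high is the barrier of this cycloaddition, and how much does the answer depend on the level that is asked?

Tutor: Let us read the bonds off the structures. C6-C3 forms and C2-C1 forms. Within the diene `F/[CH:2]=[CH:4]/[CH:7]=[CH2:6]`, C6-C7 drops to a single bond and C4-C2 drops to a single bond, while C7-C4 rises to a double bond. In the alkene `COC(=O)[C:1](CO)=[CH2:3]`, C3-C1 drops to a single bond. The fluorine stands on C2. C1 bears the ester group and the hydroxymethyl group, and C3 is a methylene end. What results is `COC(=O)[C@]1(CO)CCC=C[C@@H]1F`, a ring of six carbon atoms with fluorine on the carbon next to the fully substituted one.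

At the saddle point the reacting atoms form a ring of six atoms, the diene is s-cis and the approach is endo. This structure and the minima on both sides of it were optimised at B3LYP-D3(BJ)/def2-SVP in the gas phase; every other level is a single point on those same structures.

Two things are open. What does each level give for the barrier? What does each give for the reaction energy?

One convention comes before any energy: unless something else is named, an energy here is an electronic energy at B3LYP-D3(BJ)/def2-SVP in the gas phase, and a barrier is counted from the separated molecules.

As for the barriers, keeping the structures of the saddle point and of the minima on both sides as B3LYP-D3(BJ)/def2-SVP gave them, the barrier in electronic energy above the separated molecules in the gas phase is 7.5 kcal/mol at B3LYP-D3(BJ)/def2-SVP, 5.9 kcal/mol at PBE0-D3(BJ)/def2-SVP and 18.1 kcal/mol at ωB97X-D/def2-TZVP.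

Now the reaction energies, in the same order of levels. The geometry's own level yields a -45.8 kcal/mol reaction energy in electronic energy between the separate, relaxed molecules of the two sides at B3LYP-D3(BJ)/def2-SVP in the gas phase. The second level returns a -55.2 kcal/mol reaction energy in electronic energy between the separate, relaxed molecules of the two sides at PBE0-D3(BJ)/def2-SVP//B3LYP-D3(BJ)/def2-SVP in the gas phase. From the third level comes a -43.8 kcal/mol reaction energy in electronic energy between the separate, relaxed molecules of the two sides at ωB97X-D/def2-TZVP//B3LYP-D3(BJ)/def2-SVP in the gas phase.

What remains are the shifts of the barrier against the geometry's own level. In electronic energy in the gas phase, the change from B3LYP-D3(BJ)/def2-SVP to PBE0-D3(BJ)/def2-SVP//B3LYP-D3(BJ)/def2-SVP lowers the barrier, counted from the separated molecules, by 1.6 kcal/mol. In electronic energy in the gas phase, the change from B3LYP-D3(BJ)/def2-SVP to ωB97X-D/def2-TZVP//B3LYP-D3(BJ)/def2-SVP raises the barrier, counted from the separated molecules, by 10.6 kcal/mol.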